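In `C/[N+:3]([O-:1])=[CH:8]/c1ccc(F)cc1`, C8 carries one hydrogen and a fluorophenyl ring, and N3 carries a methyl group and O1, with the formal positive charge on N3 and the formal negative charge on O1. In `FC(F)C[C:7]#[CH:6]`, C6 is the terminal alkyne carbon with its hydrogen, and C7 carries the methylene group of a difluoroethyl chain. The product is `C[N:3]1[O:1][CH:6]=[C:7](CC(F)F)[C@@H:8]1c1ccc(F)cc1`, with a five-membered ring made up of O1, N3, C8, C7 and C6.

As drawn, from left to right, this step is a 1,3-dipolar cycloaddition of a nitrone to an alkyne.

Two new bonds close the ring, C8-C7 and O1-C6, and C8-N3 drops to a single bond. At the transition state the reacting atoms form a ring of five atoms.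

What height of barrier can be estimated from these structures? The forecaster judged the alkyne only weakly activated. It reasoned that the difluoroethyl chain would withdraw mildly through the sigma framework and would not conjugate. The forecaster thought the fluorophenyl ring nearly neutral electronically. The forecaster reasoned that the linear alkyne must bend, and that this should lift the barrier above that of an alkene partner.

The forecaster expected energy to be released because a relatively weak nitrone pi bond and an alkyne pi bond would be traded for two sigma bonds. It reasoned that the product would keep a carbon-carbon double bond conjugated to the ring oxygen. It also reasoned that losing the nitrone charge separation would add to the driving force.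

Energies are given in electronic energy at ωB97M-V/def2-TZVP//B3LYP-D3(BJ)/def2-SVP in the gas phase and a barrier is counted from the separated molecules, unless something else is named. The calculation finds a barrier that comes to 14.7 kcal/mol above the separated molecules, in electronic energy at ωB97M-V/def2-TZVP//B3LYP-D3(BJ)/def2-SVP in the gas phase. The blind forecast of 17.0 kcal/mol for the barrier in electronic energy above the separated molecules at ωB97M-V/def2-TZVP//B3LYP-D3(BJ)/def2-SVP in the gas phase was 2.3 kcal/mol too high.

The same saddle point can be quoted in other kinds of energy. Zero-point energy is the first correction, and going from electronic energy to electronic energy with zero-point energy at B3LYP-D3(BJ)/def2-SVP in the gas phase raises the barrier, counted from the separated molecules, by 1.1 kcal/mol. The enthalpy of activation is the heat content of the saddle point relative to that of the separated molecules, with zero-point and thermal energy included. For this quantity, going from electronic energy to enthalpy at B3LYP-D3(BJ)/def2-SVP in the gas phase moves the barrier, counted from the separated molecules, by 0.7 kcal/mol: the two values count as about the same.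

The harmonic treatment of free energy yields a barrier that comes to 28.9 kcal/mol above the separated molecules, in free energy (harmonic, 1 atm) at ωB97M-V/def2-TZVP//B3LYP-D3(BJ)/def2-SVP in the gas phase. With the low modes treated after Grimme, the saddle point stands at a barrier that comes to 30.0 kcal/mol above the separated molecules, in free energy (low modes after Grimme, 1 atm) at ωB97M-V/def2-TZVP//B3LYP-D3(BJ)/def2-SVP in the gas phase. The molar standard state brings a barrier that comes to 27.0 kcal/mol above the separated molecules, in free energy (harmonic, 1 M) at ωB97M-V/def2-TZVP//B3LYP-D3(BJ)/def2-SVP in the gas phase. The low-mode treatment on that standard state brings a barrier that comes to 28.1 kcal/mol above the separated molecules, in free energy (low modes after Grimme, 1 M) at ωB97M-V/def2-TZVP//B3LYP-D3(BJ)/def2-SVP in the gas phase.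

Where does the step lead? The path ends on a -40.1 kcal/mol reaction energy between the minima at the two ends of the path, in electronic energy at ωB97M-V/def2-TZVP//B3LYP-D3(BJ)/def2-SVP in the gas phase. The same path shows a -36.6 kcal/mol reaction energy between the minima at the two ends of the path, in electronic energy at B3LYP-D3(BJ)/def2-SVP in the gas phase. The step has a -47.3 kcal/mol reaction energy between the separate, relaxed molecules of the two sides, in electronic energy at ωB97M-V/def2-TZVP//B3LYP-D3(BJ)/def2-SVP in the gas phase. The blind forecast of -38.0 kcal/mol for the reaction energy in electronic energy between the separate, relaxed molecules of the two sides at ωB97M-V/def2-TZVP//B3LYP-D3(BJ)/def2-SVP in the gas phase was 9.3 kcal/mol too high.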